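The question is which bonds the step `CC(C)C/[N:9]=[C:5](\C)[CH:3]=[C:8](C)[CH3:2]>>CC(C)C[NH:9]/[C:5](C)=[CH:3]\[C:8](C)=[CH2:2]` makes and breaks, and what barrier the calculation gives for it. The H2-N9 bond has to be made and the H2-C2 bond has to be broken. As drawn, from left to right, this step is a [1,5] sigmatropic shift of hydrogen from a methyl group, cis to the imine carbon and facing the lone pair of nitrogen, to the nitrogen of a 1-azadiene, giving a dienamine. The reactant is an imine. N9 is doubly bonded to C5 and carries an isobutyl group and a lone pair. C5 carries a methyl group and is singly bonded to C3. C3 bears one hydrogen and is doubly bonded to C8. C8 bears two methyl groups, and the carbon of one of them is C2, which holds H2. In the product, N9 bears the former H2 beside its isobutyl group, and C2 is a methylene end with two hydrogens. The drawn double bonds change places along the chain: C5-N9 drops to a single bond, C3-C5 rises to a double bond, C8-C3 drops to a single bond and C2-C8 rises to a double bond. On geometries from B3LYP-D3(BJ)/def2-SVP throughout: electronic energies in the gas phase, with barriers from the reactant at its lowest located minimum. 27.0 kcal/mol at M06-2X/def2-TZVP, 27.6 kcal/mol at ωB97M-V/def2-TZVP: this step's barrier moves by +0.6 kcal/mol between the two. The median move among 193 steps of its class computed alike is +0.5 kcal/mol; eight of ten moves range from +0.2 kcal/mol to +0.8 kcal/mol: this step lies inside that span. The class's median added to the barrier at M06-2X/def2-TZVP estimates the barrier at ωB97M-V/def2-TZVP for a next step computed alike, 0.3 kcal/mol being the allowance: for eight of ten or more of the counted steps the allowance was enough. If nothing is added, this step's barrier at M06-2X/def2-TZVP is 0.6 kcal/mol off the one at ωB97M-V/def2-TZVP; adding the median gives 27.5 kcal/mol and leaves 0.1 kcal/mol: within the allowance. This step belongs to the 193 steps counted.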